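Two small molecules, `C=C[N:4]=[N+:9]=[N-:7]` and `C[C:3]1=[CH:6]C1`, can join in two ways, and the ways differ in which end of the azide meets which ring carbon. In the azide, N4 carries the vinyl group, N7 is the terminal nitrogen and N9 stands between them. In the cyclopropene, C3 carries the methyl group, C6 carries a hydrogen, and the ring double bond joins the two. The third ring carbon, a methylene, takes no part in the bond changes.

Two bonds form on each path. With the methyl-bearing carbon at the terminal nitrogen, N4 bonds to C6 and N7 bonds to C3: `C=C[N:4]=[N+:9]=[N-:7].C[C:3]1=[CH:6]C1>>C=C[N:4]1[N:9]=[N:7][C@:3]2(C)C[C@H:6]12`. With the methyl-bearing carbon at the substituted nitrogen, N4 bonds to C3 and N7 bonds to C6: `C=C[N:4]=[N+:9]=[N-:7].C[C:3]1=[CH:6]C1>>C=C[N:4]1[N:9]=[N:7][C@H:6]2C[C@@:3]12C`. On both paths C3-C6 drops to a single bond, and so does N4-N9. The products, `C=C[N:4]1[N:9]=[N:7][C@:3]2(C)C[C@H:6]12` and `C=C[N:4]1[N:9]=[N:7][C@H:6]2C[C@:3]21C`, each hold a five-membered ring of N4, N9, N7, C3 and C6, fused to the three-membered ring. They differ in where the methyl group sits: beside N7 in one, beside N4 in the other.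

At each transition state the same five atoms form a ring. This leaves three open questions. How far have the new bonds come on each path? How high is each barrier? Can the two paths be told apart on those barriers at all?

Take the path that brings the methyl-bearing carbon to the terminal nitrogen. The calculation finds lengths of 2.26 Å for N4-C6 and 2.24 Å for N7-C3 at the transition state of the methyl-bearing carbon at terminal nitrogen path. Bond orders are Wiberg bond orders in the IAO basis, at B3LYP-D3(BJ)/def2-SVP. N4-C6 stands at 24% of its change in bond order at the transition state of the methyl-bearing carbon at terminal nitrogen path, and N7-C3 stands at 25% of its change in bond order.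

Now swap the ends, with C3 at N4 and C6 at N7. The optimised structure has lengths of 2.29 Å for N4-C3 and 2.21 Å for N7-C6 at the transition state of the methyl-bearing carbon at substituted nitrogen path. N4-C3 stands at 22% of its change in bond order, and N7-C6 stands at 27% of its change in bond order.

What does it take to bring the two molecules to these points? Unless something else is named, an energy here is an electronic energy at ωB97M-V/def2-TZVP on geometries from B3LYP-D3(BJ)/def2-SVP in the gas phase, and a barrier is counted from the separated molecules. Set side by side, the barrier in electronic energy above the separated molecules at ωB97M-V/def2-TZVP//B3LYP-D3(BJ)/def2-SVP in the gas phase on the methyl-bearing carbon at terminal nitrogen path, 15.9 kcal/mol, and that on the methyl-bearing carbon at substituted nitrogen path, 15.4 kcal/mol, are about the same. Read as a gap, the barrier in electronic energy above the separated molecules at ωB97M-V/def2-TZVP//B3LYP-D3(BJ)/def2-SVP in the gas phase of the methyl-bearing carbon at substituted nitrogen path and that of the methyl-bearing carbon at terminal nitrogen path lie 0.5 kcal/mol apart, which counts as about the same. As for a verdict between the two, the methyl-bearing carbon at substituted nitrogen path and the methyl-bearing carbon at terminal nitrogen path lie too close to name a winner.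

What, then, separates the two transition states? Look at the new bonds within each structure. N4-C6 at the transition state of the methyl-bearing carbon at terminal nitrogen path, 2.26 Å, and N7-C3, 2.24 Å, are about the same, and at the transition state of the methyl-bearing carbon at terminal nitrogen path, N7-C3 and N4-C6 are about equally far along. On the other path, N7-C6 at the transition state of the methyl-bearing carbon at substituted nitrogen path, 2.21 Å, is shorter than N4-C3, 2.29 Å.

Where do these structures stand along the reaction? The transition state is early in both paths.

Next comes the product side, with the two fused rings set against each other: the reaction energy in electronic energy between the separate, relaxed molecules of the two sides at ωB97M-V/def2-TZVP//B3LYP-D3(BJ)/def2-SVP in the gas phase on the methyl-bearing carbon at terminal nitrogen path, -57.6 kcal/mol, is lower than that on the methyl-bearing carbon at substituted nitrogen path, -55.9 kcal/mol.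

For the calculation that supplied the geometries, the barrier in electronic energy above the separated molecules at B3LYP-D3(BJ)/def2-SVP in the gas phase on the methyl-bearing carbon at terminal nitrogen path, 10.1 kcal/mol, and that on the methyl-bearing carbon at substituted nitrogen path, 9.5 kcal/mol, are about the same.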